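`C1[CH:1]=[CH:9][CH:4]=[CH:2]1.CC/[CH:8]=[CH:7]/C=O`

I start with the bonds. C1-C8 forms. C2-C7 forms. Those are the two new bonds, and they join the two molecules. I check the partners. One is `C1[CH:1]=[CH:9][CH:4]=[CH:2]1`, a ring of five carbons as drawn, with C1, C9, C4 and C2 in a row. The other is `CC/[CH:8]=[CH:7]/C=O`, where C8 carries the ethyl group and C7 carries the aldehyde group.

Now the bonds that are already there. C1-C9 drops to a single bond. C4-C2 drops to a single bond. C8-C7 drops to a single bond. C9-C4 rises to a double bond. I write the product as `CC[C@@H:8]1[C@@H:1]2C[C@@H:2]([CH:4]=[CH:9]2)[C@H:7]1C=O` and move on.

At the saddle point the reacting atoms form a ring of six atoms, C1, C9, C4, C2, C7 and C8. Its shape is endo, with the aldehyde's carbonyl group s-cis to the reacting C8-C7 double bond. The saddle point and the minima on both sides were optimised at B3LYP-D3(BJ)/def2-SVP. Every other level is a single point on those structures.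

Here I need an energy, and a convention for it: barriers are counted from the separated molecules; unless something else is named they are given in electronic energy, in the gas phase, at B3LYP-D3(BJ)/def2-SVP.

What is open? What does the dispersion term do to this barrier? What does going to the other hybrid level do to it? How high is the barrier at each of the three levels?

I take the shifts one by one. On the dispersion term, the calculation finds that at B3LYP-D3(BJ)/def2-SVP, in electronic energy, the D3(BJ) dispersion term lowers the barrier, counted from the separated molecules, by 10.3 kcal/mol. Next I keep the dispersion term and change the level: going from B3LYP-D3(BJ)/def2-SVP to PBE0-D3(BJ)/def2-SVP//B3LYP-D3(BJ)/def2-SVP, in electronic energy in the gas phase, lowers the barrier, counted from the separated molecules, by 2.4 kcal/mol.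

Then the barriers themselves. I begin with the geometry's own level, where the computed result is a 9.7 kcal/mol barrier in electronic energy above the separated molecules at B3LYP-D3(BJ)/def2-SVP in the gas phase. With the dispersion term left out, the single points give a 20.0 kcal/mol barrier in electronic energy above the separated molecules at B3LYP/def2-SVP//B3LYP-D3(BJ)/def2-SVP in the gas phase. The remaining level yields a 7.2 kcal/mol barrier in electronic energy above the separated molecules at PBE0-D3(BJ)/def2-SVP//B3LYP-D3(BJ)/def2-SVP in the gas phase.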